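The forecaster's first thought on seeing `c12nc(-c3ccccc3)c[n:8]c1cc(cc2N)NC(=O)OC.c1cc(ccc1[CH2:1][Br:3])F>>c1(cc2[n+:8]([CH2:1]c3ccc(cc3)F)cc(nc2c(N)c1)-c1ccccc1)NC(OC)=O.[Br-:3]` was that N8 would attack C1 from the back and expel bromide. As drawn, the step is an SN2 attack on an alkyl halide by the ring nitrogen of a pyridine-type heteroarene. The drawing itself fixes what changes: N8-C1 forms and C1-Br3 breaks. N8 carries a positive charge in the product, beside the bromide anion.

What has to be known before anyone can name a height? The forecaster reasoned that two neutral partners would become an ion pair. It reasoned that only the attraction between the cation and the departing bromide would ease that separation of charge. Next comes N8. The forecaster judged N8 a weak nucleophile because the second ring nitrogen should withdraw electron density. The forecaster expected the large ring system to spread positive charge and offset part of that weakness. It reasoned that the benzylic carbon would help and that bromide would be a good leaving group. The forecaster inferred a barrier from these points. What should the transition state look like? The forecaster pictured a late one, with the carbon-bromine bond stretched and the forming N8-C1 bond fairly short.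

What can test all this? Only a calculation. Energies and structures rest on a neural network potential named OrbMol v2. The measure is gas-phase electronic energy, from the two partners' complex, unless noted.

How high does the barrier lie, then? The calculation puts the step at a barrier of 30.2 kcal/mol. The blind guess of 25.0 kcal/mol for the barrier lies 5.2 kcal/mol under the calculated value. The path was followed from one initial conformer.

Before charges and bonds, one definition is needed. GFN2-xTB yielded charges and Wiberg bond orders. Where does the charge sit at the transition state? The substrate has given up charge at the transition state, and the fluorobenzyl bromide has taken up charge at the transition state.

Now C1-Br3. How much of that bond remains in the picture of the saddle point? The calculation assigns a bond order of 0.41 for C1-Br3 at the saddle. For its length, the reactant has C1-Br3 at 1.96 Å in the path's first minimum, and the saddle point has C1-Br3 at 2.59 Å at the saddle. The guess of 2.50 Å for C1-Br3 is 0.09 Å shorter than the calculated value.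

That leaves the other bond. N8 and C1 are unbonded in the reactant. How much bond joins them at the saddle point? The optimised structure carries a bond order of 0.38 for N8-C1 at the saddle. The product has N8-C1 of length 1.50 Å at the end of the path, and the saddle point has N8-C1 at 1.95 Å at the saddle point. The forecast of 2.07 Å for N8-C1 is 0.12 Å longer than the calculated value. The potential approximates ωB97M-V with def2-TZVPD.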